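Look at what sits around the reacting atoms. The diene is `Br[C:7]([CH:8]=[CH2:2])=[CH2:1]`: bromine stands on C7, next to the methylene end C1, while the other methylene end, C2, is joined to C8. The aldehyde partner is `CN(C)C(=O)C[CH:3]=[O:4]` in one member and `FC(F)(F)c1cccc(C[CH:3]=[O:4])c1` in the other, with C3 as the aldehyde carbon, O4 as its oxygen, and a methylene group on C3. Drawn for the dimethylcarbamoyl member, the reaction is `Br[C:7]([CH:8]=[CH2:2])=[CH2:1].CN(C)C(=O)C[CH:3]=[O:4]>>CN(C)C(=O)C[C@H:3]1[CH2:2][CH:8]=[C:7](Br)[CH2:1][O:4]1`. C2-C3 forms and C1-O4 forms, so a six-membered ring closes, and C8-C7 rises to a double bond while C1-C7, C2-C8 and C3-O4 drop to single bonds.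

The one change is the group on that methylene: dimethylcarbamoyl in one member, 3-(trifluoromethyl)phenyl in the other. It sits on no reacting atom but on a neighbour of one, with the methylene between it and C3.

The forecaster reasoned that the electrophilic pull on C3 would govern the barrier. It argued that anything drawing electron density out of the aldehyde should lower the barrier. The forecaster thought the dimethylcarbamoyl group would pull harder through the methylene than the aryl ring. It expected that group to make C3 more electrophilic and to take up less room than the ring. The forecaster concluded that the dimethylcarbamoyl member should have the lower barrier, and it judged the size of that gap too.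

Here the level is ωB97M-V/def2-TZVP//B3LYP-D3(BJ)/def2-SVP in the gas phase, energies are told in electronic energy and a barrier is measured from the separated molecules, save where something else is named. On the order of the two members: the blind forecast that the dimethylcarbamoyl member would have the lower barrier does not hold: the barrier in electronic energy above the separated molecules at ωB97M-V/def2-TZVP//B3LYP-D3(BJ)/def2-SVP in the gas phase for the 3-(trifluoromethyl)phenyl member, 24.0 kcal/mol, is lower than that for the dimethylcarbamoyl member, 25.3 kcal/mol. The blind forecast of 1.5 kcal/mol for the gap by which the dimethylcarbamoyl member would lie below the other, both barriers taken in electronic energy above the separated molecules at ωB97M-V/def2-TZVP//B3LYP-D3(BJ)/def2-SVP in the gas phase, came out 2.8 kcal/mol too large. Read from one member to the other, the barrier in electronic energy above the separated molecules at ωB97M-V/def2-TZVP//B3LYP-D3(BJ)/def2-SVP in the gas phase of the 3-(trifluoromethyl)phenyl member lies 1.3 kcal/mol below that of the dimethylcarbamoyl member.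

Now the transition states. The methylene carrying the changed group stands on C3, and C2-C3 forms at that carbon. The next bond to ask about is C2-C3, and then C1-O4. The bond orders are of Wiberg's kind, in the IAO basis and the charges are IAO charges, at B3LYP-D3(BJ)/def2-SVP. Lined up bond by bond, the two members are about the same in the C2-C3 distance, the C1-O4 distance, the charge on C2, the charge on C1, the charge on C3 and the charge on O4, all at the transition state. The transition state is central in both members.

Where the step ends, the reaction energy in electronic energy between the separate, relaxed molecules of the two sides at ωB97M-V/def2-TZVP//B3LYP-D3(BJ)/def2-SVP in the gas phase for the dimethylcarbamoyl member, -29.5 kcal/mol, and that for the 3-(trifluoromethyl)phenyl member, -30.2 kcal/mol, are about the same. One more pair of barriers belongs here: the barrier in electronic energy above the separated molecules at B3LYP-D3(BJ)/def2-SVP in the gas phase for the dimethylcarbamoyl member, 19.7 kcal/mol, is higher than that for the 3-(trifluoromethyl)phenyl member, 16.6 kcal/mol.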